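`[Pd+:6]<-1(<-[P:4](c2c(cccc2)[P:5]1(C)C)(C)C)[CH2:2][CH2:1]c1c(c(Cl)cnc1)NC(c1c2ccc(C)nc2c(cc1)OC)=O`

The pyridine ring with its chlorine, the amide link and the quinoline at the far end pass through this step untouched, and P4 and P5 stay on Pd6 throughout. On the pyridine ring, the amide nitrogen sits between the carbon bearing chlorine and the carbon bearing C1, with the ring nitrogen across from the amide nitrogen. The amide carbonyl carbon is bonded to the carbocyclic ring of the quinoline, which also carries the methoxy group, while the methyl group sits on the ring containing nitrogen.

`[Pd+:6]<-1(<-[P:4](c2c(cccc2)[P:5]1(C)C)(C)C)[CH2:2][CH2:1]c1c(c(Cl)cnc1)NC(c1c2ccc(C)nc2c(cc1)OC)=O>>[PdH+:6]<-1<-2(<-[CH:1](=[CH2:2]2)c2cncc(Cl)c2NC(c2ccc(OC)c3c2ccc(n3)C)=O)<-[P:4](C)(C)c2ccccc2[P:5]1(C)C`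

What happens here is the loss of a beta hydrogen from a cationic palladium alkyl to the metal. Arrows in the drawing mark ligand atoms that lend electrons to the metal, and arrows from neighbouring carbons stand together for one side-on hold. The source of structures and energies is OrbMol v2, a neural network potential. At the start Pd6 bears bis(dimethylphosphino)benzene. On the left of the drawing, C2 is a methylene carbon bonded to Pd6 and C1, and C1 carries H1 and the pyridine ring. On the right, a double bond links C1 and C2. In the drawing Pd6-H1 forms while C1-H1 breaks; C1 joins Pd6 as part of the bound alkene.

Does H1 already touch the metal before it moves? At the start H1 and C1 are held by Pd6 in an agostic contact that is not drawn. Which ligand atoms face the carbon and the hydrogen across Pd6? On Pd6, C2 lies opposite P5 at the start and the former H1 opposite P4 at the end, and no rearranged form was calculated.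

How far has the hydrogen travelled at the transition state? C1-H1 goes from 1.19 Å before the step to 1.70 Å in the transition state. At the transition state Pd6-H1 is 1.58 Å, after the step 1.57 Å. How do the carbon atoms respond on the metal? Pd6-C1 is 2.28 Å before the step and 2.24 Å at the saddle point. Before the step Pd6-C2 is 2.04 Å, at the saddle point 2.15 Å, after the step 2.32 Å. Does C2-C1 already resemble an alkene bond at the saddle point? C2-C1 comes to 1.41 Å at the saddle, against 1.50 Å before the step and 1.37 Å after the step. Do the two phosphorus atoms stay equal on the metal? Pd6-P4 moves from 2.23 Å before the step to 2.31 Å at the saddle point and to 2.34 Å after the step. Pd6-P5 goes from 2.32 Å before the step to 2.27 Å at the transition state and to 2.23 Å after the step.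

How much does the crossing cost, and does a counterion enter the model? OrbMol v2 was fitted to ωB97M-V/def2-TZVPD; a small network taught at that level on similar steps corrected its electronic energies. The whole carries a single positive charge, and the counterion was left out. Gas-phase electronic energy is meant, measured from the starting minimum, unless noted. The forward crossing has a barrier of 4.6 kcal/mol in electronic energy. The barrier rests on a single starting conformer. The same path carries a barrier of 3.6 kcal/mol in free energy (298 K, one atmosphere, Grimme's treatment of low modes). Thermal terms were taken from the potential without the correction. Where does the end lie against the start? The step ends 2.9 kcal/mol above its start in electronic energy. In free energy at 298 K, end minus start is 2.3 kcal/mol. What limits these figures? Electronic energies include no zero-point energy, and a hydrogen moves in this step. One barrier of the step, forward or back, lies near the method's error.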